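`O=[S@:5]1[CH2:2][C:3](c2ccc(F)cc2)=[CH:1][CH2:8][O:9]1`

What happens to C2-S5 and C8-O9 in `O=[S@:5]1[CH2:2][C:3](c2ccc(F)cc2)=[CH:1][CH2:8][O:9]1>>O=[S:5]=[O:9].Fc1ccc([C:3](=[CH2:2])[CH:1]=[CH2:8])cc1`?

As drawn, from left to right, this step is a retro-hetero-Diels-Alder loss of sulfur dioxide from a sultine to a diene.

Both of them break, and no bond appears between atoms that were unbonded in the reactant. The reactant, `O=[S@:5]1[CH2:2][C:3](c2ccc(F)cc2)=[CH:1][CH2:8][O:9]1`, is a ring of six atoms, running S5, C2, C3, C1, C8, O9. S5 is a stereocentre as drawn and carries a second oxygen, outside the ring, through a double bond. C2 and C8 are methylene carbons, each at one end of a bond that breaks. C3 and C1 share the ring's carbon-carbon double bond; C3 carries a para-fluorophenyl group and C1 one hydrogen.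

On the product side the ring is gone and two molecules stand in its place. One is sulfur dioxide, `O=[S:5]=[O:9]`, whose sulfur is S5 and whose oxygens are O9 and that second oxygen. O9-S5 rises to a double bond, and S5 is no stereocentre here. The other is the diene, `[CH2:8]=[CH:1][C:3](=[CH2:2])c1ccc(F)cc1`, an open chain of four carbons in the order C2, C3, C1, C8. C2-C3 rises to a double bond, C1-C8 rises to a double bond, and C3-C1 drops to a single bond.

The class is one in which one molecule becomes two; the geometries, the harmonic frequencies and the energies all come from one level, B3LYP-D3(BJ)/def2-SVP in the gas phase; for both reaction energies the reactant side's energy is taken off the product side's: a difference between the separate, relaxed molecules of the two sides; free energies are for ideal gases at 298.15 K, each species at 1 atm. This step's reaction energy is 16.4 kcal/mol in electronic energy and 0.1 kcal/mol in free energy: a correction of -16.3 kcal/mol. By itself the entropy term is -13.7 kcal/mol: each of the two products has translation and rotation of its own, where the one reactant had a single share; the remaining -2.6 kcal/mol of the correction comes from zero-point energy and thermal enthalpy. Taking every class together, over 8,144 computed steps in which one molecule becomes two, none larger than 24 non-hydrogen atoms, the median correction is -15.1 kcal/mol, four in five from -17.1 kcal/mol to -13.3 kcal/mol; for a similar step of a class not counted here: take 15.1 kcal/mol off its electronic reaction energy; margin 2.0 kcal/mol. That margin comes from the steps counted, most of which lose a small molecule, and does not hold for every class: many steps that split a molecule take off about 18 kcal/mol. For the 326 steps counted in this class alone the correction has a median of -16.3 kcal/mol and spans -17.0 kcal/mol to -15.7 kcal/mol in four cases of five; this step lies inside that range. To estimate the reaction energy in free energy of a further step of this class, take 16.3 kcal/mol off its electronic reaction energy and allow 0.7 kcal/mol (how far that range reaches from its median); a margin here is on the correction alone, not on the reaction energy's own accuracy. On this step, by the count of molecules alone, 16.4 kcal/mol less 15.1 kcal/mol gives 1.3 kcal/mol, 1.2 kcal/mol from the computed 0.1 kcal/mol: inside the count's margin of 2.0 kcal/mol. With the class's median, 16.4 kcal/mol less 16.3 kcal/mol, the estimate for this step, 0.1 kcal/mol, meets the computed value to the tenth; the nearer estimate is the class's. Oxidised sulfur needs a larger basis than def2-SVP. On the same geometries the more reliable ωB97M-V/def2-TZVP gives this step an electronic reaction energy of +9.8 kcal/mol. In free energy that makes -6.5 kcal/mol, which is downhill, not uphill.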